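The groups on and next to the reacting atoms can be read straight from `COC(OC)[CH2:6][C:2]Cl>>COC(OC)/[CH:6]=[CH:2]\Cl`. C2 carries a chlorine atom and its bond to C6, and nothing else: two bonds, no hydrogen, no formal charge. C6 is a methylene carbon, with H6 and a second, unnamed hydrogen, and it joins C2 to the acetal carbon. That acetal carbon bears two methoxy groups and one hydrogen of its own, which puts both oxygen atoms on the carbon next to C6, while the chlorine stands directly on C2.

As drawn, from left to right, this step is a 1,2-shift of hydrogen in a singlet carbene.

One molecule goes in and one comes out, with the same atoms on both sides: five carbons, two oxygens and one chlorine, and no ring anywhere. As drawn, the two hydrogens on C6 are alike; H6 simply names the one that moves. H6 starts on C6 and ends on C2. The H6-C6 bond breaks, the H6-C2 bond forms, and C6-C2 rises to a double bond. The unnamed hydrogen stays on C6, the chlorine stays on C2, and the acetal carbon stays on C6 with both methoxy groups in place, so none of the bonds to chlorine or oxygen is among those that change. The product is an open-chain alkene: C2 now bears chlorine and the former H6, C6 bears one hydrogen and the acetal carbon, and as drawn the chlorine and the acetal carbon lie on the same side of the new double bond.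

The geometries come from B3LYP-D3(BJ)/def2-SVP; the barriers, electronic energies in the gas phase, count from the reactant at its lowest located minimum. At B3LYP/def2-SVP this step's barrier is 11.6 kcal/mol, at B3LYP-D3(BJ)/def2-SVP 11.8 kcal/mol: a move by +0.2 kcal/mol. For that change the class's median is +0.3 kcal/mol over 117 steps computed alike; eight of ten lie between 0.0 kcal/mol and +1.3 kcal/mol; this step lies inside that span. The class's median move, +0.3 kcal/mol, is small: what counts on a next step of this class computed alike is the allowance: the barrier at B3LYP/def2-SVP with the median added came within 1.0 kcal/mol of the barrier at B3LYP-D3(BJ)/def2-SVP in eight of ten or more of these steps. This step's own sum, 11.9 kcal/mol, misses its barrier at B3LYP-D3(BJ)/def2-SVP by 0.1 kcal/mol: within the allowance; without the median added the miss is 0.2 kcal/mol; this step is itself among the 117 steps counted.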